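Student: How far does the barrier of this step differ from one level of theory to the next?

Tutor: Let us take the step as drawn, `CC/[N:2]=[C:6](\C)[O:8][C:7](=O)C(F)(F)F>>CC[N:2]([C:6](C)=[O:8])[C:7](=O)C(F)(F)F`. On the left, N2 carries the ethyl group and a double bond to C6. C6 bears a methyl group and O8, and O8 is joined to C7, a carbonyl carbon that holds the trifluoromethyl group. On the right, N2 carries three carbon groups: the ethyl group, C6 and C7. So N2-C7 forms and O8-C7 breaks. C6-O8 rises to a double bond, and C6-N2 drops to a single bond. The step drawn here, read from left to right, is a Mumm rearrangement.

The saddle point and the minima on both sides were optimised at B3LYP-D3(BJ)/def2-SVP, in the gas phase. Every other level here is a single point on those geometries. Two questions are open. How high is the barrier at the level of the geometry, and what does each other level give in its place? Energies are given in electronic energy at B3LYP-D3(BJ)/def2-SVP in the gas phase and a barrier is counted from the reactant at its lowest located minimum, unless something else is named.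

The calculation gives the step an 11.5 kcal/mol barrier above the reactant at its lowest located minimum, in electronic energy at B3LYP-D3(BJ)/def2-SVP in the gas phase. For the whole reaction it finds a reaction energy that comes to -21.6 kcal/mol between the reactant and the product, each at its lowest located minimum, in electronic energy at B3LYP-D3(BJ)/def2-SVP in the gas phase.

Now the other levels, one at a time. Staying with the same basis set, the step shows a 13.0 kcal/mol barrier above the reactant at its lowest located minimum, in electronic energy at B3LYP/def2-SVP//B3LYP-D3(BJ)/def2-SVP in the gas phase. Going from B3LYP-D3(BJ)/def2-SVP to B3LYP/def2-SVP//B3LYP-D3(BJ)/def2-SVP, in electronic energy in the gas phase, raises the barrier, counted from the reactant at its lowest located minimum, by 1.5 kcal/mol. This single point also yields a reaction energy that comes to -18.9 kcal/mol between the reactant and the product, each at its lowest located minimum, in electronic energy at B3LYP/def2-SVP//B3LYP-D3(BJ)/def2-SVP in the gas phase.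

Next, we keep the functional of the geometry and take a second basis set. The step then has a 13.8 kcal/mol barrier above the reactant at its lowest located minimum, in electronic energy at B3LYP-D3(BJ)/def2-TZVP//B3LYP-D3(BJ)/def2-SVP in the gas phase. Going from B3LYP-D3(BJ)/def2-SVP to B3LYP-D3(BJ)/def2-TZVP//B3LYP-D3(BJ)/def2-SVP, in electronic energy in the gas phase, raises the barrier, counted from the reactant at its lowest located minimum, by 2.3 kcal/mol. Between the two ends of the step stands a reaction energy that comes to -17.4 kcal/mol between the reactant and the product, each at its lowest located minimum, in electronic energy at B3LYP-D3(BJ)/def2-TZVP//B3LYP-D3(BJ)/def2-SVP in the gas phase.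

A different functional on the first basis set brings a 9.5 kcal/mol barrier above the reactant at its lowest located minimum, in electronic energy at PBE0-D3(BJ)/def2-SVP//B3LYP-D3(BJ)/def2-SVP in the gas phase. Going from B3LYP-D3(BJ)/def2-SVP to PBE0-D3(BJ)/def2-SVP//B3LYP-D3(BJ)/def2-SVP, in electronic energy in the gas phase, lowers the barrier, counted from the reactant at its lowest located minimum, by 2.0 kcal/mol. The same single point yields a reaction energy that comes to -22.3 kcal/mol between the reactant and the product, each at its lowest located minimum, in electronic energy at PBE0-D3(BJ)/def2-SVP//B3LYP-D3(BJ)/def2-SVP in the gas phase.

Each of the last two levels brings its own functional and its own basis set. One of them carries a 14.4 kcal/mol barrier above the reactant at its lowest located minimum, in electronic energy at M06-2X/6-311+G(d,p)//B3LYP-D3(BJ)/def2-SVP in the gas phase. Going from B3LYP-D3(BJ)/def2-SVP to M06-2X/6-311+G(d,p)//B3LYP-D3(BJ)/def2-SVP, in electronic energy in the gas phase, raises the barrier, counted from the reactant at its lowest located minimum, by 2.9 kcal/mol. For the whole reaction it has a reaction energy that comes to -19.5 kcal/mol between the reactant and the product, each at its lowest located minimum, in electronic energy at M06-2X/6-311+G(d,p)//B3LYP-D3(BJ)/def2-SVP in the gas phase.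

The other carries a 13.5 kcal/mol barrier above the reactant at its lowest located minimum, in electronic energy at ωB97X-D/def2-TZVP//B3LYP-D3(BJ)/def2-SVP in the gas phase. Going from B3LYP-D3(BJ)/def2-SVP to ωB97X-D/def2-TZVP//B3LYP-D3(BJ)/def2-SVP, in electronic energy in the gas phase, raises the barrier, counted from the reactant at its lowest located minimum, by 2.0 kcal/mol. Its value for the whole reaction is a reaction energy that comes to -17.7 kcal/mol between the reactant and the product, each at its lowest located minimum, in electronic energy at ωB97X-D/def2-TZVP//B3LYP-D3(BJ)/def2-SVP in the gas phase.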